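A: In `O=[N+]([O-])c1cccc([C:5]([CH:7]=[CH2:2])=[N+:3]=[N-:9])c1>>O=[N+]([O-])c1cccc([C:5]2=[CH:7][CH2:2][N:9]=[N:3]2)c1` one bond has to be made, C2-N9, and none is broken outright. C2-C7 drops to a single bond, and C7-C5 rises to a double bond.

B: Which atoms are those in the reactant?

A: C5 is the carbon that carries the diazo group, and it also bears the aryl ring and the vinyl group. N3 is the inner nitrogen of the diazo group, drawn with a formal plus charge, and N9 is the outer one, drawn with a formal minus charge. C7 is the vinyl carbon on C5, with one hydrogen, and C2 is the methylene end of the vinyl group.

B: So the two ends of one chain meet?

A: Yes. C2 is bonded to C7, C7 to C5, C5 to N3 and N3 to N9, so a bond from N9 to C2 closes a five-membered ring.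

B: Does a nitrogen leave?

A: No. Both nitrogens stay in the product, side by side in the ring, and N3-N9 is drawn double on both sides of the arrow. The formal charges on N3 and N9 are gone in the product, where N3 is singly bonded to C5.

B: And the hydrogens?

A: None moves. C2 has two hydrogens in the reactant and in the product, and C7 has one in each.

B: What happens at the aryl ring?

A: It is drawn the same on both sides. The nitro group stands meta to the ring carbon that bears C5, and it keeps its own formal charges.

B: Then the product ring holds two double bonds, C7-C5 and N3-N9?

A: Yes, and C2 is the one ring atom with two hydrogens, held by single bonds to C7 and N9. One saddle point lies between the two structures.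

B: Energies are electronic, at B3LYP-D3(BJ)/def2-SVP; the barrier is counted from the minimum at the reactant end of the path; each number in a solvent rests on single points at the gas-phase geometries and is set against the gas phase; 0.5 kcal/mol or less counts as about the same.

A: The calculation gives the closure of C2-N9 a barrier of 23.9 kcal/mol in the gas phase.

B: In the conductor-like model acetonitrile lowers the barrier by 0.3 kcal/mol and toluene lowers it by 0.1 kcal/mol: both count as about the same as in the gas phase.

A: In SMD acetonitrile lowers the barrier by 0.9 kcal/mol and toluene lowers it by 0.6 kcal/mol.

B: The two continuum models part most for acetonitrile: SMD gives a barrier 0.6 kcal/mol lower than the conductor-like model.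

A: Charges are IAO charges.

B: The labelled atoms are C2 and C7 of the vinyl group, C5 that bears it, and N3 and N9 of the diazo group; at them C2-N9 forms, C2-C7 drops to a single bond, C7-C5 rises to a double bond, and N3-N9 is drawn double on both sides.

A: At the transition state the labelled atoms bear 0.25 e less charge, signs aside, than at the reactant end of the path.

B: Of every 100 steps computed alike whose labelled atoms bear over 0.10 e less charge, signs aside, at the transition state, acetonitrile in the conductor-like model lowers the barrier in 30, leaves it about the same in 35 and raises it in 35: this step is one of the 35 with about the same barrier; in SMD acetonitrile lowers this step's barrier.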